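Start at the carboxylic acid of `O=C(O)c1nccn[c:2]1[NH:1][C:3](=[O:4])[c:5]1ccc(SC(F)(F)F)cc1`, compound P, then step along the pyrazine ring to the neighbouring ring carbon, C2, which also sits beside a ring nitrogen. From C2 the path crosses to N1, the amide nitrogen, which keeps H1 and bonds to the carbonyl carbon C3. C3 holds O4 and reaches through C5 into a benzene ring, with a trifluoromethylthio group at the far end of that ring. Both geometries and energies were taken from a neural network potential, OrbMol v2. The side of O4 of compound P is held by C2 in the first minimum and by H1 in the second minimum. In the first minimum C3-N1 of compound P is 1.39 Å, at the saddle point 1.45 Å, in the second minimum 1.40 Å. A turn about N1-C2 of compound P comes with the motion. C3-C5 of compound P turns as well on the way.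

Now walk `C[CH2:7][N:10]([C:8](=[O:9])[CH:12]1CC1)[c:11]1cncc(-c2cc(-c3cccnc3)cs2)c1`, compound Q, from the methyl end of its ethyl group. The methyl carbon leads to C7, and C7 leads to N10. N10 also holds C8 and C11, which makes this nitrogen a carrier of carbon groups alone. C8 bears O9 and the cyclopropane carbon C12, while C11 belongs to a pyridine ring that carries a thiophene ring, and the thiophene ring ends in a further pyridine ring. In the first minimum C7 of compound Q stands on the side of O9, and in the second minimum C11 does. At the transition state C8-N10 of compound Q comes to 1.45 Å; it is 1.37 Å in the first minimum and 1.38 Å in the second minimum. The group joined through C8-C12 of compound Q turns as well. A turn about N10-C11 of compound Q comes with the motion. The potential imitates ωB97M-V/def2-TZVPD.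

Last comes `COc1ccccc1[CH2:18][N:16]([C:13]([CH2:14]F)=[O:15])[c:17]1cccnc1Oc1ccccc1`, compound R, walked from the methoxy group on its benzene ring. The neighbouring ring carbon holds C18, a methylene that leads to N16. N16 also bonds to C13, which carries O15 and C14 with its fluorine, and to C17 of a pyridine ring. The next ring carbon along holds a phenoxy group and sits beside the ring nitrogen. C18 and C17 of compound R trade places: C18 is on the side of O15 in the first minimum, C17 in the second minimum. In the first minimum C13-N16 of compound R is 1.36 Å, at the saddle point 1.42 Å, in the second minimum 1.36 Å. C13-C14 of compound R turns as well on the way. Each shows a turn around the carbon-nitrogen bond in an N-aryl amide.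

How do the barriers of these molecules rank? Gas-phase electronic energy is meant, counted from the first minimum. The computation shows a barrier of 6.9 kcal/mol for compound P. Alongside it stand a 12.7 kcal/mol barrier for compound Q and a barrier of 19.1 kcal/mol for compound R. A single starting conformer stands behind each barrier. The end of compound P lies at 0.8 kcal/mol against the start, which counts as level. A single way over the top was located per molecule, and more may exist. The end of compound Q lies 2.7 kcal/mol above the start. From the lowest barrier to the highest the order is compound P, compound Q, compound R. The second minimum of compound R sits 3.0 kcal/mol above the first. These are different molecules, so a gap in barrier need not come from the axis alone.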